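In the reaction as drawn, `[CH:2]#[N+:7][CH2-:5].COC(=O)[C:1](OC(C)=O)=[CH2:6]>>COC(=O)[C@@:1]1(OC(C)=O)[CH:2]=[N:7][CH2:5][CH2:6]1`, every substituent sits on one atom of the alkene, C1, which bears a methyl ester group and an acetoxy group. The step drawn here, read from left to right, is a 1,3-dipolar cycloaddition of a nitrile ylide to an alkene.

The nitrile ylide `[CH:2]#[N+:7][CH2-:5]` is a chain of three heavy atoms with hydrogen as its sole substituent. At one end stands C2, a carbon with one hydrogen, triply bonded to N7. At the other end stands C5, a methylene carbon singly bonded to N7. N7 is drawn with a formal positive charge and C5 with a formal negative charge, and the molecule is neutral overall. The alkene `[CH2:6]=[C:1](OC(C)=O)C(=O)OC` has its double bond between C1 and C6. C6 is a methylene end with two hydrogens. The carbonyl carbon of the ester group is attached directly to C1, and the acetoxy group reaches C1 through its single-bonded oxygen. Neither group contains an atom on the list of those whose bonds change.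

Two bonds form, and each joins an end of the ylide to an end of the alkene. C2-C1 forms between the hydrogen-bearing carbon of the ylide and the substituted carbon of the alkene. C5-C6 forms between the two methylene ends. C1-C6 drops to a single bond. New in the product is a five-membered ring of C1, C2, N7, C5 and C6. C1 now bears the ester group, the acetoxy group and its two ring neighbours, and it is drawn as a stereocentre of one configuration. C2 bears one hydrogen and a double bond to N7.

Both barriers are electronic energies in the gas phase, counted from the complex of the two partners, on geometries from B3LYP-D3(BJ)/def2-SVP. The two molecules first bind to a complex that lies 8.5 kcal/mol below them at B3LYP-D3(BJ)/def2-SVP; the saddle point lies above that complex and 0.1 kcal/mol below the separated molecules: hence the barriers here count from the complex. One caution: in a basis of this size each partner borrows the other's basis functions once the two are close, which lowers the complex and the transition state by a few kcal/mol against the separated molecules (basis-set superposition). +1.8 kcal/mol: by so much this step's barrier moves from B3LYP-D3(BJ)/def2-SVP, 8.4 kcal/mol, to ωB97M-V/def2-TZVP, 10.2 kcal/mol. The class's own record, 193 steps computed alike: a median move of +1.3 kcal/mol, eight of ten from +0.5 kcal/mol to +1.9 kcal/mol: this step lies inside that span. In eight of ten or more of these steps the class's median, added to the barrier at B3LYP-D3(BJ)/def2-SVP, gave the barrier at ωB97M-V/def2-TZVP to within 0.8 kcal/mol: on a next step of the class computed alike allow for that much. For this step the sum is 9.7 kcal/mol and the barrier at ωB97M-V/def2-TZVP 10.2 kcal/mol: 0.5 kcal/mol apart, within the allowance; with nothing added the two barriers lie 1.8 kcal/mol apart; this step is one of the 193 steps counted.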